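`CCC[C:4]#[N+:7][CH-:1][C:9]1=[C:3]([CH3:6])CCC1>>CCC/[CH:4]=[N:7]/[CH:1]=[C:9]1/CCC[C:3]1=[CH2:6]`

`Fc1c(F)c(F)c([C:4]#[N+:7][CH-:1][C:9]2=[C:3]([CH3:6])CCC2)c(F)c1F>>Fc1c(F)c(F)c(/[CH:4]=[N:7]/[CH:1]=[C:9]2/CCC[C:3]2=[CH2:6])c(F)c1F`

Read from left to right, both reactions drawn here are of one class: each is a [1,6] shift of hydrogen from a methyl group, cis to the dipole on the far carbon of the vinyl group, to the nitrile carbon of a C-vinyl nitrile ylide, giving a 2-azatriene.

The propyl member and the pentafluorophenyl member have the same reacting atoms. In each reactant, C4 is triple-bonded to N7, which bears the formal positive charge, and N7 is singly bonded to C1, which bears the formal negative charge and one hydrogen. C1 is attached to C9, and C9 is doubly bonded to C3. Both of these alkene carbons belong to a ring. This ring has five members, all of them carbon, and its other three atoms are methylene groups. C3 carries the methyl carbon C6, and H6 is one of the three hydrogens on C6.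

In both members, the H6-C6 bond breaks and the H6-C4 bond forms in the same step. C6-C3 rises to a double bond, C9-C1 rises to a double bond, and C3-C9 drops to a single bond.

The one group that differs stands on C4, directly on the atom where the new bond to H6 forms. In the propyl member this group is a straight three-carbon chain bound through its end carbon; in the pentafluorophenyl member it is a phenyl ring bound through one carbon, with fluorine on each of the other five ring carbons.

In each product, C4 carries the former H6 and that group and is doubly bonded to N7, and the ring bears C1 and C6 on two exocyclic double bonds.

The energies at both levels rest on the geometries optimised at B3LYP-D3(BJ)/def2-SVP; either member's barrier starts from the reactant at its lowest located minimum; gaps of 1.0 kcal/mol or less are left uncalled; the barriers are given in electronic energy, in the gas phase.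

At B3LYP-D3(BJ)/def2-SVP, the propyl member has a barrier of 14.1 kcal/mol and the pentafluorophenyl member one of 15.2 kcal/mol; the gap is 1.1 kcal/mol, and the lower barrier is the propyl member's.

For the propyl member the barrier at B3LYP-D3(BJ)/def2-TZVP is 15.8 kcal/mol, for the pentafluorophenyl member it is 16.3 kcal/mol: 0.5 kcal/mol apart, and so too close to call.

Between B3LYP-D3(BJ)/def2-SVP and B3LYP-D3(BJ)/def2-TZVP the two barriers move by +1.7 kcal/mol (the propyl member) and +1.1 kcal/mol (the pentafluorophenyl member); the gap between the two, counted as the pentafluorophenyl member's barrier less the propyl member's, changes from +1.1 kcal/mol to +0.5 kcal/mol, by 0.6 kcal/mol.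

Over 123 counted pairs, made of 113 reactions of this class, barriers move by 1.3 kcal/mol in the median, gaps by 0.3 kcal/mol, each taken without its sign; in eight of ten pairs the gap moves by 0.6 kcal/mol at most; of the 40 pairs whose gap is called at B3LYP-D3(BJ)/def2-SVP, the order at B3LYP-D3(BJ)/def2-TZVP is the same in 31, the reverse in none and too close to call in 9; the class's count takes in this pair too.

Where a further pair of the class comes in, take the gap at B3LYP-D3(BJ)/def2-SVP as the estimate of the gap at B3LYP-D3(BJ)/def2-TZVP, usually to within 0.6 kcal/mol; a barrier by itself moves by 1.3 kcal/mol in the median, at least twice as far as a gap (0.3 kcal/mol); what is counted is what the change of level does to a pair's gap, not the error of either level.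

Here the gap moves by 0.6 kcal/mol, which is within the allowance of 0.6 kcal/mol; the order of the two is called at B3LYP-D3(BJ)/def2-SVP and too close to call at B3LYP-D3(BJ)/def2-TZVP.

How often such an estimate holds was counted on some computed cases of the class; for further cases it may hold less often.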